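`Cl/[CH:7]=[CH:5]/[CH:4]=[CH2:9].FC[CH:3]=[O:8]`

Let us look at what is drawn. On the diene, a chlorine sits on C7 at one end of the four-carbon chain, and the other end, C9, is a plain methylene. On the aldehyde, C3 carries a fluoromethyl group and a hydrogen and is double-bonded to O8. Here is the step on the board: `Cl/[CH:7]=[CH:5]/[CH:4]=[CH2:9].FC[CH:3]=[O:8]>>FC[C@@H:3]1[CH2:9][CH:4]=[CH:5][C@H:7](Cl)[O:8]1`. As drawn, from left to right, this step is a hetero-Diels-Alder reaction of a diene with a heterodienophile.

Now we read across the arrow. C9-C3 forms, and C7-O8 forms. C4-C5 rises to a double bond, while C9-C4, C5-C7 and C3-O8 each drop to a single bond. The product is a six-membered ring holding one oxygen, with the chlorine on C7 and the fluoromethyl group on C3. Our saddle point is the endo one, with its reacting atoms forming a ring of six.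

How high is the barrier of this step? One saddle point can carry several numbers, so we have to ask two things of each: which kind of energy, and counted from where?

The setting, unless another is named: electronic energy, ωB97M-V/def2-TZVP//B3LYP-D3(BJ)/def2-SVP, the gas phase, with a barrier measured from the separated molecules. The first entry on the board is a 21.2 kcal/mol barrier above the separated molecules, in electronic energy at ωB97M-V/def2-TZVP//B3LYP-D3(BJ)/def2-SVP in the gas phase. Next comes a 23.8 kcal/mol barrier above the separated molecules, in electronic energy with zero-point energy at ωB97M-V/def2-TZVP//B3LYP-D3(BJ)/def2-SVP in the gas phase. We write beneath it a 22.6 kcal/mol barrier above the separated molecules, in enthalpy at ωB97M-V/def2-TZVP//B3LYP-D3(BJ)/def2-SVP in the gas phase.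

The next entries give the activation as the gap between the saddle point and the state it is counted from, at a chosen temperature and standard state. The calculation places here a 37.2 kcal/mol barrier above the separated molecules, in free energy (harmonic, 1 atm) at ωB97M-V/def2-TZVP//B3LYP-D3(BJ)/def2-SVP in the gas phase. Another treatment of the low modes brings a 37.5 kcal/mol barrier above the separated molecules, in free energy (low modes after Grimme, 1 atm) at ωB97M-V/def2-TZVP//B3LYP-D3(BJ)/def2-SVP in the gas phase. A change of standard state leaves us with a 35.3 kcal/mol barrier above the separated molecules, in free energy (harmonic, 1 M) at ωB97M-V/def2-TZVP//B3LYP-D3(BJ)/def2-SVP in the gas phase. Beside it on the board stands a 35.6 kcal/mol barrier above the separated molecules, in free energy (low modes after Grimme, 1 M) at ωB97M-V/def2-TZVP//B3LYP-D3(BJ)/def2-SVP in the gas phase.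

All of these entries start from the separated molecules. The two partners also form a complex at the reactant end of the path, and that minimum is a starting point of its own. From it, we find a 23.0 kcal/mol barrier above the complex of the two partners, in electronic energy at ωB97M-V/def2-TZVP//B3LYP-D3(BJ)/def2-SVP in the gas phase. In free energy, the same minimum gives a 28.0 kcal/mol barrier above the complex of the two partners, in free energy (harmonic, 1 M) at ωB97M-V/def2-TZVP//B3LYP-D3(BJ)/def2-SVP in the gas phase.

How far apart do the two zeros lie? Counted from the complex of the two partners the barrier in electronic energy at B3LYP-D3(BJ)/def2-SVP in the gas phase is 3.5 kcal/mol higher than counted from the separated molecules. Keep basis-set superposition in mind: with a double-zeta basis, partners that sit close use each other's basis functions, so the complex and the saddle point both come out a few kcal/mol too low relative to the separated molecules.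

Where does the step lead? The path has a reaction energy that comes to -31.1 kcal/mol between the minima at the two ends of the path, in electronic energy at B3LYP-D3(BJ)/def2-SVP in the gas phase. Our last line holds a reaction energy that comes to -31.2 kcal/mol between the minima at the two ends of the path, in electronic energy at ωB97M-V/def2-TZVP//B3LYP-D3(BJ)/def2-SVP in the gas phase.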